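`N#[C:5][NH:2]C/[CH:6]=[C:7](\N)O`

Student: What happens in this step, how far apart do its two computed barriers lie, and what do I allow for on a next step of the same class?

Let us take it patiently and begin with the groups that the drawing puts on and next to the reacting atoms: C7 bears an amino group and a hydroxyl group, N2 bears one hydrogen and the cyano group through C5, and C6 bears one hydrogen and the methylene carbon that links it to N2, in `N#[C:5][NH:2]C/[CH:6]=[C:7](\N)O>>N#[C:5][C:7](N)(O)[CH:6]1C[NH:2]1`. In this step, as in every member of its class, a carbon-carbon bond forms, a carbon-nitrogen bond forms, a carbon-nitrogen bond breaks and a carbon-carbon double bond becomes a single bond; the members are steps that start from one molecule, all from two public data sets and recomputed here. Membership goes by the changing bonds and by which of them share an atom, not by what else the molecule bears; the largest member has 10 non-hydrogen atoms.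

The reactant is a single open-chain molecule, and its one carbon-carbon double bond is C7-C6. In the step, the N2-C5 bond breaks and C7-C5 is a new bond. N2-C6 is the other new bond, and C7-C6 drops to a single bond. What is new in the product is a three-membered ring of N2, C6 and the methylene carbon, and a C7 that now bears the cyano group beside its amino and hydroxyl groups.

Counted from the minimum at the reactant end of the path: electronic energies, gas phase, geometries from B3LYP-D3(BJ)/def2-SVP throughout. This step's barrier is 77.7 kcal/mol at B3LYP-D3(BJ)/def2-SVP and 76.5 kcal/mol at ωB97M-V/def2-TZVP: it moves by -1.2 kcal/mol. That move has a median of -1.7 kcal/mol in its class (182 steps computed alike) and runs from -3.8 kcal/mol to +2.4 kcal/mol in eight of ten: this step lies inside that span. Here the allowance outweighs the class's median move, -1.7 kcal/mol; for a next step of this class computed alike, add the class's median to its barrier at B3LYP-D3(BJ)/def2-SVP and allow 4.1 kcal/mol either way for the barrier at ωB97M-V/def2-TZVP: of the steps counted, eight of ten or more bear that out. Left as it stands, this step's 77.7 kcal/mol at B3LYP-D3(BJ)/def2-SVP lies 1.2 kcal/mol from its barrier at ωB97M-V/def2-TZVP; once the median is added the distance is 0.5 kcal/mol (the sum: 76.0 kcal/mol): within the allowance. The 182 steps counted include this step.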